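Bonds first, in `O=CC[C@:8]1(F)[N:6]=[N:5]1>>O=CC[C:8]F.[N:6]#[N:5]`: C8-N6 breaks, C8-N5 breaks, and no new bond forms. N6-N5 stays in place, drawn double on the left and triple on the right. The reactant `O=CC[C:8]1(F)[N:6]=[N:5]1` holds a three-membered ring. C8 keeps its fluorine and its side chain, which ends in an aldehyde group. I note the two fragments on the right, `O=CC[C]F` and `N#N`.

As drawn, from left to right, this step is a loss of dinitrogen from a diazirine to a carbene.

Now my questions. How high is the saddle point? Which number do I call the barrier? What happens to that number when I go from one kind of energy to another? What happens when I keep the geometries and vary the level? Where does the path end?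

I fix my reference before I quote anything. Unless something else is named, barriers are counted from the reactant at its lowest located minimum and given in electronic energy, in the gas phase, at ωB97M-V/def2-TZVP//B3LYP-D3(BJ)/def2-SVP. I start with the bare climb, and the calculation places it at a 35.8 kcal/mol barrier at ωB97M-V/def2-TZVP//B3LYP-D3(BJ)/def2-SVP in the gas phase, in electronic energy, above the reactant at its lowest located minimum.

Now the kinds of energy, one at a time. Zero-point energy is the vibrational energy that a molecule keeps even in its lowest vibrational state. With that term included, I write down a 33.6 kcal/mol barrier at ωB97M-V/def2-TZVP//B3LYP-D3(BJ)/def2-SVP in the gas phase, in electronic energy with zero-point energy, above the reactant at its lowest located minimum. Enthalpy comes next, and I note a 33.8 kcal/mol barrier at ωB97M-V/def2-TZVP//B3LYP-D3(BJ)/def2-SVP in the gas phase, in enthalpy, above the reactant at its lowest located minimum. I move on to free energy and find a 33.7 kcal/mol barrier at ωB97M-V/def2-TZVP//B3LYP-D3(BJ)/def2-SVP in the gas phase, in free energy (harmonic, 1 atm), above the reactant at its lowest located minimum. Then I take up the low modes, and the entry is a 33.4 kcal/mol barrier at ωB97M-V/def2-TZVP//B3LYP-D3(BJ)/def2-SVP in the gas phase, in free energy (low modes after Grimme, 1 atm), above the reactant at its lowest located minimum. The standard state is my next switch, which brings a 33.7 kcal/mol barrier at ωB97M-V/def2-TZVP//B3LYP-D3(BJ)/def2-SVP in the gas phase, in free energy (harmonic, 1 M), above the reactant at its lowest located minimum. With both of those treatments in place, I reach a 33.4 kcal/mol barrier at ωB97M-V/def2-TZVP//B3LYP-D3(BJ)/def2-SVP in the gas phase, in free energy (low modes after Grimme, 1 M), above the reactant at its lowest located minimum.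

That finishes the kinds of energy, so I return to the bare climb and turn to the levels. Keeping the structures of the saddle point and of the minima on both sides as B3LYP-D3(BJ)/def2-SVP gave them, the barrier in electronic energy above the reactant at its lowest located minimum in the gas phase is 34.3 kcal/mol at B3LYP-D3(BJ)/def2-SVP, 39.4 kcal/mol at M06-2X/6-31G(d), 36.4 kcal/mol at PBE0-D3(BJ)/def2-TZVP, 38.0 kcal/mol at ωB97X-D/6-311+G(d,p) and 35.8 kcal/mol at ωB97M-V/def2-TZVP. I take each shift in turn. In electronic energy in the gas phase, the change from B3LYP-D3(BJ)/def2-SVP to M06-2X/6-31G(d)//B3LYP-D3(BJ)/def2-SVP raises the barrier, counted from the reactant at its lowest located minimum, by 5.1 kcal/mol. Next, in electronic energy in the gas phase, the change from B3LYP-D3(BJ)/def2-SVP to PBE0-D3(BJ)/def2-TZVP//B3LYP-D3(BJ)/def2-SVP raises the barrier, counted from the reactant at its lowest located minimum, by 2.1 kcal/mol. Then, in electronic energy in the gas phase, the change from B3LYP-D3(BJ)/def2-SVP to ωB97X-D/6-311+G(d,p)//B3LYP-D3(BJ)/def2-SVP raises the barrier, counted from the reactant at its lowest located minimum, by 3.7 kcal/mol.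

Continuum models come last, one after another. At B3LYP-D3(BJ)/def2-SVP, in electronic energy, a conductor-like polarizable continuum model of acetonitrile in place of the gas phase moves the barrier, counted from the reactant at its lowest located minimum, by 0.7 kcal/mol: the two values count as about the same. Next, at B3LYP-D3(BJ)/def2-SVP, in electronic energy, the SMD (solvation model based on density) continuum model of acetonitrile in place of the gas phase raises the barrier, counted from the reactant at its lowest located minimum, by 1.5 kcal/mol. Then, at B3LYP-D3(BJ)/def2-SVP, in electronic energy, a conductor-like polarizable continuum model of toluene in place of the gas phase moves the barrier, counted from the reactant at its lowest located minimum, by 0.4 kcal/mol: the two values count as about the same. Finally, at B3LYP-D3(BJ)/def2-SVP, in electronic energy, the SMD (solvation model based on density) continuum model of toluene in place of the gas phase moves the barrier, counted from the reactant at its lowest located minimum, by 0.7 kcal/mol: the two values count as about the same.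

Now the end of the path. The step has a 10.8 kcal/mol reaction energy at B3LYP-D3(BJ)/def2-SVP in the gas phase, in electronic energy, between the minima at the two ends of the path. The step has a 5.9 kcal/mol reaction energy at ωB97M-V/def2-TZVP//B3LYP-D3(BJ)/def2-SVP in the gas phase, in electronic energy, between the minima at the two ends of the path.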